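How high is the barrier when the acetyl group moves across this amidine, and what does the transition state look like?

Let us begin with what the forecaster could see, and what it could not. It had the two structures, the bonds that change, the level, the medium and the question you just asked. It had no number from the calculation.

Here is the step as drawn: `CC/[N:5]=[C:9](\C)[N:6](c1ccoc1)[C:7](C)=O>>CC[N:5](/[C:9](C)=[N:6]/c1ccoc1)[C:7](C)=O`. Read it from the left. N6 carries the furan ring and the acetyl group, whose carbonyl carbon is C7. C9 carries a methyl group and is double-bonded to N5, and N5 carries the ethyl group. On the right, the acetyl group stands on N5 and the double bond runs from C9 to N6. So C7-N5 forms and C7-N6 breaks, C9-N5 drops to a single bond, and N6-C9 rises to a double bond.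

As drawn, from left to right, this step is a 1,3-shift of an acyl group between the two nitrogens of an amidine.

Now for the thinking that started from that drawing. The forecaster pictured the lone pair of N5 reaching over to C7 as C7-N6 stretched. The forecaster argued that N6 would share its lone pair with the furan ring. The forecaster reasoned that an acetyl group on N5 should give the better amide. The forecaster concluded that the step should run downhill. The forecaster expected a central transition state with two tight partial bonds. The forecaster judged that N5 should be a poor nucleophile. The forecaster reasoned that this nucleophile and the closed cyclic path should decide the height of the barrier. The forecaster guessed a figure for that barrier and a length for each partial bond.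

Now open the calculation, and take the height of the barrier to begin with. From here on, energies are given in free energy (low modes after Grimme, 1 atm) at ωB97M-V/def2-TZVP//B3LYP-D3(BJ)/def2-SVP in the gas phase, unless something else is named, and a barrier is counted from the reactant at its lowest located minimum. The step comes out with a barrier in free energy (low modes after Grimme, 1 atm) above the reactant at its lowest located minimum at ωB97M-V/def2-TZVP//B3LYP-D3(BJ)/def2-SVP in the gas phase that comes to 26.9 kcal/mol. The blind forecast of 28.0 kcal/mol for the barrier in free energy (low modes after Grimme, 1 atm) above the reactant at its lowest located minimum at ωB97M-V/def2-TZVP//B3LYP-D3(BJ)/def2-SVP in the gas phase came out 1.1 kcal/mol too high, which counts as a hit.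

Next, the bond that forms. It finishes with a C7-N5 distance of 1.41 Å at the product end of the path. Along the way, the optimised structure has a C7-N5 distance of 1.77 Å at the transition state. The forecast of 1.95 Å for C7-N5 came out 0.18 Å too long.

The bond that breaks is the partner to ask about. It begins with a C7-N6 distance of 1.40 Å at the reactant end of the path. That same optimised structure has a C7-N6 distance of 1.70 Å at the transition state. The forecast of 1.80 Å for C7-N6 came out 0.10 Å too long, which counts as a hit.

You can also watch the motion across the top of the barrier. The structure has a single imaginary frequency of 267i cm-1. In that motion, C7-N5 makes up 64% of the stretching of the two forming and breaking bonds in the imaginary mode, and C7-N6 makes up 36% of the stretching of the two forming and breaking bonds in the imaginary mode.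

We can look past the distances as well. By bond order is meant the Wiberg bond order in the IAO basis, by charge the IAO charge, at B3LYP-D3(BJ)/def2-SVP. The two bonds of the moving group show a bond order of 0.54 for C7-N5 at the transition state and a bond order of 0.60 for C7-N6. Inside the amidine, the calculation has a bond order of 1.33 for N6-C9 and a bond order of 1.47 for C9-N5.

Now set each atom's charge at the two points side by side. The ethyl-bearing nitrogen gives N5 with a charge of -0.28 e at the reactant end of the path and N5 with a charge of -0.24 e at the transition state. The furyl-bearing nitrogen gives N6 with a charge of -0.17 e at the reactant end of the path and N6 with a charge of -0.21 e at the transition state. The carbon that moves gives C7 with a charge of 0.43 e at the reactant end of the path and C7 with a charge of 0.45 e at the transition state.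

How far has each bond come, then? C7-N5 has made 49% of its change in bond order, and C7-N6 has made 47% of its change in bond order. On average the two forming and breaking bonds stand at 48% of their change in bond order. The blind forecast that the transition state would be central holds: the transition state is central.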